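`C1C[N+:5]([O-:7])=[CH:4]C1.c1coc([C:8]#[CH:9])n1>>c1coc([C:8]2=[CH:9][C@H:4]3CCC[N:5]3[O:7]2)n1`

`C1C[N+:5]([O-:7])=[CH:4]C1.FC(F)[C:8]#[CH:9]>>FC(F)[C:8]1=[CH:9][C@@H:4]2CCC[N:5]2[O:7]1`

The two reactions shown share their class: either one, taken from left to right as drawn, is a 1,3-dipolar cycloaddition of a nitrone to an alkyne.

Both members have the same nitrone on the left-hand side: a five-membered ring of N5, C4 and three methylene carbons, with a double bond between C4 and N5 and with O7 attached to N5. N5 carries a formal positive charge and O7 a formal negative one. The second molecule on the left is in each case a terminal alkyne, with the triple bond C8-C9 and a hydrogen on C9. The right-hand side of each member is one fused bicyclic molecule, in which two five-membered rings share C4-N5. Two new bonds stand there, C4-C9 and O7-C8, and they close the ring of C4, N5, O7, C8 and C9. C4-N5 drops to a single bond, and the triple bond C8-C9 of the left-hand side is a double bond on the right. The formal charges on N5 and O7 are gone. The one group changed is the substituent on C8. The oxazol-2-yl member has an oxazole ring there, joined through the carbon between its oxygen and nitrogen; the difluoromethyl member has a carbon bearing two fluorines and one hydrogen. On both sides of each reaction, this group stands directly on C8, an atom whose bonds change.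

The reaction energies compared are electronic ones, from the single level B3LYP-D3(BJ)/def2-SVP; both reaction energies are defined alike: the difference between the separate, relaxed molecules of the two sides, with the left-hand side subtracted; the structures of reactants and products were optimised once, in the gas phase, and both media use them; which member has the lower, that is the more negative, reaction energy is said only for differences above 1.0 kcal/mol.

Taken in the gas phase, the reaction energy is -51.1 kcal/mol in the oxazol-2-yl member's case and -53.4 kcal/mol in the difluoromethyl member's; the two differ by 2.3 kcal/mol, with the difluoromethyl member the lower.

For the reaction energy in a conductor-like polarizable continuum model of acetonitrile the calculation returns -45.7 kcal/mol for the oxazol-2-yl member and -47.7 kcal/mol for the difluoromethyl member: a difference of 2.0 kcal/mol, and the difluoromethyl member lies lower.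

On paper, the difluoromethyl member's reaction forwards and the oxazol-2-yl member's backwards add up to an exchange, whose energy is the difluoromethyl member's reaction energy less the oxazol-2-yl member's.

On going from the gas phase to the conductor-like model of acetonitrile the reaction energy of the oxazol-2-yl member shifts by +5.4 kcal/mol, the one of the difluoromethyl member by +5.7 kcal/mol: the difference goes from -2.3 kcal/mol to -2.0 kcal/mol, a change of 0.3 kcal/mol.

The count for this class covers 301 pairs built from 307 reactions: 0.4 kcal/mol is the median size of a difference's change, 5.4 kcal/mol that of a reaction energy's shift; in eight pairs out of ten the change is 1.0 kcal/mol or less; a lower member can be named in the gas phase in 193 pairs: in the conductor-like model of acetonitrile the same member is lower in 174, the other in none, and the call is too close in 19; this pair was itself counted.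

On a further pair from this class, the difference in the conductor-like model of acetonitrile can be put equal to the one in the gas phase, a rule that is off by 1.0 kcal/mol or less eight times out of ten; the lower member stays the lower in 174 of 193 pairs that can be ranked; one reaction energy alone shifts by 5.4 kcal/mol in the median, at least double the 0.4 kcal/mol of a difference; the accuracy of the continuum model is not what these counts test.

This pair: a change of 0.3 kcal/mol in the difference, within the 1.0 kcal/mol that covers eight pairs in ten; in the gas phase as in the conductor-like model of acetonitrile, the lower reaction energy belongs to the difluoromethyl member.

How often such an estimate holds was counted on some computed cases of the class; for further cases it may hold less often.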